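I start with what is drawn. The methoxymethyl member is `c1ccc([N+:8](=[CH2:1])[O-:2])cc1.COC[C:6]#[CH:4]>>COC[C:6]1=[CH:4][CH2:1][N:8](c2ccccc2)[O:2]1`. The dimethoxyboryl member is `c1ccc([N+:8](=[CH2:1])[O-:2])cc1.COB(OC)[C:6]#[CH:4]>>COB(OC)[C:6]1=[CH:4][CH2:1][N:8](c2ccccc2)[O:2]1`. The left partner is the same in both. C1 is a methylene end, double-bonded to N8. N8 carries the phenyl ring and a formal positive charge, and O2 carries a formal negative charge. In the other partner, C4 and C6 are joined by a triple bond. C4 bears a hydrogen and C6 bears the group that varies. Two bonds form: C1-C4 and O2-C6. C1-N8 drops to a single bond, C4-C6 drops to a double bond, and a ring of five atoms closes. So the change sits on C6, an atom that gains a bond. In one member boron stands directly on C6. In the other a saturated carbon stands there, with the ether oxygen beyond it.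

Before any number, I set down what the forecaster thought. The forecaster reasoned that the methoxymethyl alkyne would stay essentially unactivated, with an ether oxygen unable to conjugate with the triple bond. It thought the empty p orbital on boron would conjugate with the triple bond and lower the empty orbital of the alkyne. It judged that oxygen landing on C6 would be a mismatch of coefficients, and that this would blunt part of the gain. It pictured a dative contact between O2 and boron that might pull the reactants together. The forecaster expected the dimethoxyboryl member to have the lower barrier, and it also guessed a size for the gap.

Energies are given in electronic energy at ωB97M-V/def2-TZVP//B3LYP-D3(BJ)/def2-SVP in the gas phase and a barrier is counted from the separated molecules, unless something else is named. The blind forecast that the dimethoxyboryl member would have the lower barrier holds: the barrier in electronic energy above the separated molecules at ωB97M-V/def2-TZVP//B3LYP-D3(BJ)/def2-SVP in the gas phase for the dimethoxyboryl member, 5.1 kcal/mol, is lower than that for the methoxymethyl member, 8.0 kcal/mol. On the size of the gap, the blind forecast of 3.0 kcal/mol for the gap by which the dimethoxyboryl member would lie below the other, both barriers taken in electronic energy above the separated molecules at ωB97M-V/def2-TZVP//B3LYP-D3(BJ)/def2-SVP in the gas phase, came out 0.1 kcal/mol too large, which counts as a hit. Member to member, the barrier in electronic energy above the separated molecules at ωB97M-V/def2-TZVP//B3LYP-D3(BJ)/def2-SVP in the gas phase of the methoxymethyl member lies 2.9 kcal/mol above that of the dimethoxyboryl member.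

Now the end of the step: the reaction energy in electronic energy between the separate, relaxed molecules of the two sides at ωB97M-V/def2-TZVP//B3LYP-D3(BJ)/def2-SVP in the gas phase for the dimethoxyboryl member, -48.8 kcal/mol, is higher than that for the methoxymethyl member, -55.0 kcal/mol.

I go inside the transition states now, and I fix my terms: the bond orders are of Wiberg's kind, in the IAO basis and the charges are IAO charges, at B3LYP-D3(BJ)/def2-SVP. The varied group stands on C6. I take O2-C6 now. The two members are about the same in the share of its change in bond order that O2-C6 has made and the charge on C1, all at the transition state. I commit to that and move on to the other new bond. The share of its change in bond order that C1-C4 has made at the transition state of the methoxymethyl member, 33%, is smaller than that at the transition state of the dimethoxyboryl member, 41%. I stay with the dimethoxyboryl member for a moment: at the transition state of the dimethoxyboryl member, C1-C4 is further along than O2-C6. The transition state is early in both members.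

The charges come atom by atom. I begin with the atom that bears the group: the charge on C6 at the transition state of the dimethoxyboryl member, -0.11 e, is more negative than that at the transition state of the methoxymethyl member, 0.01 e. Its partner in the closing bond comes next: the charge on O2 at the transition state of the dimethoxyboryl member, -0.43 e, is more positive than that at the transition state of the methoxymethyl member, -0.46 e. Then the terminal alkyne carbon: the charge on C4 at the transition state of the dimethoxyboryl member, -0.21 e, is more positive than that at the transition state of the methoxymethyl member, -0.26 e.

Does the charge on C4 at the transition state go along with the barrier in this pair?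

In this pair the lower barrier in electronic energy above the separated molecules at ωB97M-V/def2-TZVP//B3LYP-D3(BJ)/def2-SVP in the gas phase goes with the less negative charge on C4 at the transition state.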